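Let us begin with the two starting structures on the board: `C=[C:2]([NH:9][NH:13]N)[CH3:4]` opens the first reaction, and `[H]/N=[C:3](C)\[CH:11]=[C:8](\N)[OH:5]` opens the second reaction. We walk along the molecule of the first reaction atom by atom. C2 is an alkene carbon: it holds a terminal methylene through a double bond, it carries the methyl group C4, and it is joined to N9. N9 bears one hydrogen and is joined to N13, and N13 bears H13 and an amino group. What we have is a chain of three nitrogen atoms, linked by single bonds, attached to the inner carbon of an alkene.

We walk the molecule of the second reaction the same way. C3 is an imine carbon: it has a double bond to a nitrogen that bears one hydrogen, it carries a methyl group, and it is joined to C11. C11 bears one hydrogen and has a double bond to C8. C8 carries an amino group and a hydroxyl group, and O5 is the oxygen of that hydroxyl. The imine and the alkene are linked through the single bond C3-C11. Neither molecule contains a ring, and neither carries a formal charge.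

What becomes of each? The whole first reaction is `C=[C:2]([NH:9][NH:13]N)[CH3:4]>>[CH4:4].C=[C-:2]/[NH+:9]=[N:13]/N`. Two molecules stand on the right of the arrow. One is methane, and its carbon is C4. The methyl group has left C2 and has picked up H13, the hydrogen that stood on N13 at the start. Bond by bond, C4-H13 forms, C4-C2 breaks and N13-H13 breaks. We count one bond that forms and two that break. N9-N13 rises to a double bond. The other molecule on the right is what remains of the starting structure. The methylene still has its double bond to C2, and C2 keeps N9 as its one other neighbour and carries a formal negative charge. N9 keeps its hydrogen and carries a formal positive charge, and N13 keeps its amino group. At the end we find three things that the starting structure lacks: a molecule of methane, a nitrogen-nitrogen double bond, and two opposite formal charges on neighbouring atoms. In the transition state the reacting atoms C4, C2, N9, N13 and H13 make up a ring of five atoms.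

The whole second reaction is `[H]/N=[C:3](C)\[CH:11]=[C:8](\N)[OH:5]>>[H]/N=[C:3](/C)[OH:5].N[C:8]#[CH:11]`. Here too two molecules stand on the right of the arrow. One keeps the imine and the methyl group at C3, and O5 now sits on C3 with its hydrogen still attached. Oxygen O5 has left C8, and C3 has let go of C11. Bond by bond, C3-O5 forms, C3-C11 breaks and C8-O5 breaks. Here again we count one bond that forms and two that break. The other molecule on the right holds C8 and C11 alone as its carbons. C8-C11 rises to a triple bond. C8 keeps its amino group and C11 keeps its hydrogen, which leaves an amino group on a carbon-carbon triple bond. Every hydrogen of this reaction ends on the atom that held it at the start. Neither product carries a formal charge. In the transition state the reacting atoms C3, C11, C8 and O5 make up a ring of four atoms.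

Side by side, the two arrows have a common outline. In each, a carbon-carbon single bond breaks, and one atom leaves its old neighbour and ends up on the carbon released by that break. In the first reaction that travelling atom is a hydrogen, and it goes from nitrogen to carbon. In the second reaction it is an oxygen with its hydrogen, and it goes from carbon to carbon. The atoms left behind differ too. In the first reaction they are C2 and N13, with N9 between them. In the second reaction they are C8 and C11, direct neighbours. The starting structure of the first reaction holds three carbons and three nitrogens, and that of the second reaction holds four carbons, two nitrogens and one oxygen. Formal charges appear on one product of the first reaction and on neither product of the second reaction. Reading both arrows again, in the first reaction a hydrogen is among the atoms whose bonds form or break, in the second reaction none is; both start from one molecule and end as more than one; the two are paired because their electronic barriers lie within 5.0 kcal/mol, their heavy atoms within three, they share no molecule and are not of one class.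

The level is ωB97M-V/def2-TZVP on geometries from B3LYP-D3(BJ)/def2-SVP in the gas phase throughout; each barrier is counted from the minimum at the reactant end of the path. Temperature 298.15 K; zero-point and thermal terms from a frequency calculation at B3LYP-D3(BJ)/def2-SVP. The barrier of the first reaction, kind by kind, in kcal/mol: 94.0 (electronic energy), 86.9 (with zero-point energy), 87.4 (enthalpy), 86.1 (free energy, harmonic, 1 atm), 86.4 (free energy, low modes after Grimme, 1 M). For the second reaction, in kcal/mol: 92.7 in electronic energy, 89.1 with zero-point energy, 89.1 as an enthalpy, 89.3 as a free energy (harmonic, 1 atm), 89.3 as a free energy (low modes after Grimme, 1 M). Each of the two drawings has one molecule to the left of its arrow. From 1 atm to 1 M neither free-energy barrier moves: in each reaction one species becomes one saddle point. The low modes' treatment after Grimme moves the first reaction's barrier by +0.3 and the second's by 0.0 kcal/mol in the last step, apart from the standard state.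

In electronic energy the first reaction's barrier is the higher by 1.3 kcal/mol; in free energy (low modes after Grimme, 1 M) the second reaction's is, by 2.9 kcal/mol: the order has turned round. Zero-point energy changes the first reaction's barrier less the second's by -3.5, the step to enthalpy by +0.5, the step to free energy by -1.5 and the last step by +0.3 kcal/mol: -4.2 kcal/mol in all, from +1.3 kcal/mol in electronic energy to -2.9 kcal/mol in free energy (low modes after Grimme, 1 M); a plus raises the first reaction's barrier against the second's. The largest of the four parts is that of zero-point energy; that step leads in 81 of every 100 pairs of this kind (a hydrogen at the changing bonds in one reaction alone; both from one molecule to more than one) drawn as this one is, computed alike, in which one step leads at all. Zero-point energy shifts the first reaction's barrier by -7.1 and the second reaction's by -3.6 kcal/mol; 3.5 kcal/mol lies between the two steps, and the lower one is the first reaction's.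

In the chain of three nitrogens, N13-H13 sits on the middle atom, between N9 and the terminal amino group. Counting the bonds to hydrogen off each drawing, above 2,500 cm-1 the first reaction has nine modes in the reactant and eight at the saddle point, the second eight and eight; in both the first count equals the number of bonds to hydrogen atoms; in the first reaction one bond to hydrogen breaks, N13-H13, and one such mode is missing at the saddle point; in the second reaction none breaks and none is missing. Setting the bonds to hydrogen on one side of the board and everything else on the other, the modes above 2,500 cm-1 move the first reaction's barrier by -5.5 and the second's by -0.1 kcal/mol: the first reaction's part is the lower by 5.4 kcal/mol; all other modes together move the first's by -1.6 and the second's by -3.5 kcal/mol. For our pair, with a hydrogen going from nitrogen to carbon in the first reaction and an oxygen going from carbon to carbon in the second reaction, as in 82 of 100 pairs of this kind, the reaction with a hydrogen among the atoms whose bonds form or break has the lower zero-point step; this share is counted over all pairs of the kind, and asks only which zero-point step is the lower. The modes above 2,500 cm-1 are the stretches of the bonds to hydrogen; in the first reaction the hydrogen whose bond breaks has no such stretch at the saddle point, and that stretch's zero-point energy comes off the barrier; the modes above 2,500 cm-1 put 5.4 kcal/mol between the two zero-point steps, and all other modes together take back 1.9 kcal/mol of it.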